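`C[CH:1]([N:3]=[O:7])[CH2:6]O`

On C1 I see a methyl group, one hydrogen, the nitroso nitrogen N3 and a hydroxymethyl carbon, C6. N3 has a double bond to O7 and a single bond to C1. C6 carries two hydrogens and the hydroxyl oxygen, and as drawn it has no bond to N3. Neither drawn molecule holds a ring. The reaction on the page is `C[CH:1]([N:3]=[O:7])[CH2:6]O>>C/[CH:1]=[N+:3](\[O-:7])[CH2:6]O`.

Compare the two sides and the job is plain. On the right, C6 sits on N3, C1 keeps its methyl group and its hydrogen, and the hydroxyl stays on C6. N3 now has a formal plus charge and O7 a formal minus charge, which makes the compound a nitrone. So C1-C6 breaks and C6-N3 forms. N3-O7 drops to a single bond, and C1-N3 rises to a double bond. The hydroxymethyl group has moved from carbon to the neighbouring nitrogen.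

From the structures alone one would expect a single bridged transition state, with C6 roughly midway between C1 and N3. The forecaster reasoned that the migrating carbon would carry its bonding pair along and that no intermediate would form. The path should then run in one stage. The forecaster argued that a saturated migrating carbon would have no lone pair or pi system to bridge with. The forecaster reasoned that the bridged geometry would be poorly stabilized, and it guessed a figure for the barrier from that. The forecaster judged that partial bonds to both ends would make the transition state central. The forecaster concluded that the breaking of C1-C6 and the forming of C6-N3 would run in concert and that neither would clearly lead.

What do I want from a result like this? Three things: where the top of the path lies, how high it is, and how the two main bonds move. Two conventions come with the numbers. The level is B3LYP-D3(BJ)/def2-SVP in the gas phase and the energies are given in electronic energy, unless something else is named; a barrier is counted from the minimum at the reactant end of the path. The charges are IAO charges and the bond orders are of Wiberg's kind, in the IAO basis.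

What do C1-C6 and C6-N3 look like at the opening of the stretch where the bonds change? In the calculation, at 2% of the stretch of the path in which the bonds change the electronic energy at B3LYP-D3(BJ)/def2-SVP in the gas phase is 12.1 kcal/mol above the minimum at the reactant end of the path, with C6-N3 at 2.26 Å (bond order 0.04), C1-C6 at 1.65 Å (0.89).

Now skip ahead and read the same two contacts again, with the energy beside them. On the computed path, at 51% of that stretch the energy is 43.9 kcal/mol, with C6-N3 at 2.08 Å (bond order 0.25), C1-C6 at 2.21 Å (0.41). The point at 51% of that stretch is not the path's end: its energy stands 53.1 kcal/mol above the minimum at the product end of the path. The calculation gives a reaction energy in electronic energy between the minima at the two ends of the path at B3LYP-D3(BJ)/def2-SVP in the gas phase that comes to -9.2 kcal/mol.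

Where on the path does the transition state lie? The transition state comes at 56% of the stretch of the path in which the bonds change. On its position, the blind forecast that the transition state would be central holds: judged by how far the bond changes have come, the transition state is central.

How high is that pass? The calculation reports a barrier of 44.7 kcal/mol in electronic energy above the minimum at the reactant end of the path at B3LYP-D3(BJ)/def2-SVP in the gas phase. Next to it stands a barrier of 50.1 kcal/mol in electronic energy above the minimum at the reactant end of the path at ωB97M-V/def2-TZVP//B3LYP-D3(BJ)/def2-SVP in the gas phase. For the height, the blind forecast of 55.0 kcal/mol for the barrier in electronic energy above the minimum at the reactant end of the path at B3LYP-D3(BJ)/def2-SVP in the gas phase was 10.3 kcal/mol too high.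

Do C1-C6 and C6-N3 change together or one after the other? C1-C6 is half changed at 45% of the stretch of the path in which the bonds change, and C6-N3 is half changed at 64% of that stretch. The blind forecast that the two bonds would change together along the path has the numbers leaning against it: they put the breaking of C1-C6 ahead, though not by enough on every measure for a firm call.

That leaves the shape of the whole path: the forecast that the path would run in one stage holds: the path has a single stage.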